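`[H]/N=[C:8](CC(C)C)\[C:4](C)=[N:3]\[H]`

Student: How high is the barrier when C8 moves from C4 to N3 in this diimine, and what does the transition state look like?

Tutor: Let me begin with what a forecaster thought on seeing only the structures, and then go through the calculation item by item.

The forecaster pictured a shift of C8 across the double bond that already joins C4 and N3. It reasoned that the moving carbon would pass through a bridged ring made of the three reacting atoms. It thought that the old bond to C4 would lengthen while the new bond to N3 closed.

Look at what is drawn. The reactant is `[H]/N=C(CC(C)C)\C(C)=N\[H]`, and with labels it reads `[H]/N=[C:8](CC(C)C)\[C:4](C)=[N:3]\[H]`. C8 carries an imine nitrogen and an isobutyl group. C4 carries a methyl group and is doubly bonded to N3, which bears a hydrogen. In the product `[H]/N=[C:8](CC(C)C)\[NH+:3]=[C-:4]\C` the bond C8-N3 forms and the bond C8-C4 breaks. N3 is then drawn with a positive formal charge and C4 with a negative one, and C4 keeps only its methyl group and N3 as neighbours.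

From that drawing the forecaster reasoned that the negative carbon would find no support in a plain methyl group. It expected a product with separated charges to lie high in energy above the neutral reactant in the gas phase. The forecaster concluded that the step would be strongly uphill, so that the transition state should come late. It expected the bond from C8 to N3 to stand close to a normal single bond there, and it expected the bond from C8 to C4 to be strongly stretched. The forecaster judged that breaking a bond between two trigonal carbons while a carbanion builds up would be costly, and it expected a correspondingly high barrier. It thought that the imine group on C8 could help the migrating carbon, and it thought that the alkyl groups would give no help.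

Now to the calculation, starting with the geometry. The reacting atoms C8, C4 and N3 form a ring of three atoms at the saddle point, which has a single imaginary frequency of 349i cm-1. For the new bond the optimised structure has C8-N3 at 1.51 Å at the transition state, to be set beside C8-N3 at 1.44 Å at the product end of the path. The blind forecast of 1.60 Å for C8-N3 at the transition state is 0.09 Å longer than the calculated value and counts as a hit. For the old bond the starting value is C8-C4 at 1.52 Å at the reactant end of the path, and at the top of the path one finds C8-C4 at 1.72 Å at the transition state. On this second length, the forecast of 2.05 Å for C8-C4 is 0.33 Å longer than the calculated value.

What moves in the imaginary mode? Here C8-C4 makes up 90% of the stretching of the two forming and breaking bonds in the imaginary mode.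

The next question is how far each bond has come. A word on terms: by bond order is meant the Wiberg bond order in the IAO basis, by charge the IAO charge, at B3LYP-D3(BJ)/def2-SVP. The saddle point shows a bond order of 0.77 for C8-N3 at the transition state and a bond order of 0.56 for C8-C4. Counted as progress, C8-N3 has made 76% of its change in bond order, while C8-C4 has made 44% of its change in bond order. The bond that stays drawn as double throughout has a bond order of 1.50 for C4-N3. Across both bonds, on average the two forming and breaking bonds stand at 60% of their change in bond order. As to where the saddle point lies on the path, the blind forecast that the transition state would be late holds: this is a late transition state.

Last comes the energy, and a convention is needed for it: barriers are counted from the minimum at the reactant end of the path; unless something else is named they are given in electronic energy, in the gas phase, at M06-2X/def2-TZVP//B3LYP-D3(BJ)/def2-SVP. The two ends of the path are separated by a reaction energy of 33.1 kcal/mol in electronic energy between the minima at the two ends of the path at M06-2X/def2-TZVP//B3LYP-D3(BJ)/def2-SVP in the gas phase. Two other methods can be consulted for the climb. One of them yields a barrier of 67.5 kcal/mol in electronic energy above the minimum at the reactant end of the path at B3LYP-D3(BJ)/def2-SVP in the gas phase. The other yields a barrier of 67.9 kcal/mol in electronic energy above the minimum at the reactant end of the path at ωB97M-V/def2-TZVP//B3LYP-D3(BJ)/def2-SVP in the gas phase. The value you asked about is a barrier of 67.1 kcal/mol in electronic energy above the minimum at the reactant end of the path at M06-2X/def2-TZVP//B3LYP-D3(BJ)/def2-SVP in the gas phase. Against that number, the blind forecast of 62.0 kcal/mol for the barrier in electronic energy above the minimum at the reactant end of the path at M06-2X/def2-TZVP//B3LYP-D3(BJ)/def2-SVP in the gas phase lies 5.1 kcal/mol under the calculated value.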